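In `C[C:2](=O)[C@@:7]1(N)[CH2:9][C@@H:1]1C` an acetyl group and an amino group sit on the same carbon of a cyclopropane ring, C7, which bears no hydrogen. Its ring neighbour C1 bears a methyl group and one hydrogen, and the third ring atom, C9, is a methylene carbon. The carbonyl carbon C2 of the acetyl group is attached to C7 and bears the oxygen and a methyl group. The step leads to `C[C:2](=O)[CH2:9]/[C:7](N)=[CH:1]/C`. The bonds that change in this step: a carbon-carbon bond forms, two carbon-carbon bonds break and a carbon-carbon single bond becomes a double bond; the members of its class, steps that start from one molecule, drawn from two public data sets and recomputed here, share this pattern. For the class it counts which bonds change and which of them share an atom, nothing else in the molecule; no member has more than 10 non-hydrogen atoms.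

The C7-C2 bond breaks and a new C9-C2 bond forms, which transfers the acetyl group from C7 to C9. The ring bond C1-C9 breaks, which opens the cyclopropane ring, and C7-C1 rises to a double bond. At the saddle point the reacting atoms form a ring of four atoms. The product is an open-chain ketone in which the methylene carbon C9 links the carbonyl carbon C2 to C7. C7 and C1, stereocentres in the reactant as drawn, are the two carbons of the new double bond: C7 now bears the amino group and C1 the methyl group and one hydrogen.

Both barriers count from the minimum at the reactant end of the path, at B3LYP-D3(BJ)/def2-SVP in the gas phase, with geometries and harmonic frequencies of that level; in this class one molecule passes through the saddle point. A barrier with zero-point energy is the electronic barrier plus the change in the energy that vibrations retain at absolute zero. A correction of -2.7 kcal/mol leads from this step's barrier of 64.9 kcal/mol in electronic energy to 62.2 kcal/mol with zero-point energy. The class is counted over 406 steps: their median correction is -2.8 kcal/mol, and four in five of them fall between -3.8 kcal/mol and -2.0 kcal/mol; the step told here lies inside that range. For a further step of the class: its electronic barrier less 2.8 kcal/mol, margin 1.0 kcal/mol: enough in at least four of five counted steps. Here: 62.1 kcal/mol with the median correction, 62.2 kcal/mol by the calculation: 0.1 kcal/mol apart, inside the margin.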